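Note to self: start with what sits on the reacting atoms in `[CH:4]#[N+:6][S-:9].COC(=O)[C:1]#[C:2]c1ccccc1>>COC(=O)[c:1]1[cH:4][n:6][s:9][c:2]1-c1ccccc1`. As drawn, from left to right, this step is a 1,3-dipolar cycloaddition of a nitrile sulfide to an alkyne.

The nitrile sulfide `[CH:4]#[N+:6][S-:9]` is a chain of three heavy atoms. C4 at one end carries a single hydrogen, N6 in the middle has a formal positive charge and no substituent, and S9 at the other end has a formal negative charge and no substituent. C4 and N6 are drawn with a triple bond between them.

The alkyne `COC(=O)[C:1]#[C:2]c1ccccc1` has two different ends. C1 carries a methyl ester group, attached directly through its carbonyl carbon. C2 carries a phenyl ring, attached directly through a ring carbon. The triple bond between them is C1-C2.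

Two bonds form, and the differing ends of the alkyne make the pairing worth writing down. C4-C1 is the new bond that joins the hydrogen-bearing carbon to the ester-bearing carbon. S9-C2 is the new bond that joins sulfur to the phenyl-bearing carbon.

The product `COC(=O)[c:1]1[cH:4][n:6][s:9][c:2]1-c1ccccc1` has a five-membered ring made of C1, C4, N6, S9 and C2, and it is drawn with no formal charges. C4-N6 and C1-C2, each drawn triple in its reactant, are ring bonds in the product. S9 is bonded to N6 alone in the nitrile sulfide and has two ring neighbours in the product.

The zero of every barrier is the separated molecules; the level is B3LYP-D3(BJ)/def2-SVP throughout, and the kind of energy is electronic; a solvent model enters by single points alone, on the geometries optimised in the gas phase. The barrier of this step is 4.0 kcal/mol in the gas phase, 6.0 kcal/mol in a conductor-like polarizable continuum model of toluene, and the shift is +2.0 kcal/mol. Taking the 413 counted steps of the class together, a median shift of +1.3 kcal/mol is found, and a span of +1.0 kcal/mol to +2.0 kcal/mol for eight of ten; this step is one of the counted; it lies at the upper edge of that span. Should a further step of the class come up, the barrier in the gas phase plus 1.3 kcal/mol serves as the estimate of the one in the conductor-like model of toluene, the margin being 0.7 kcal/mol (so far does the span reach from its median); no error of a continuum model is in that margin, only the spread of the shift; more than half of the median shift is margin here (0.7 kcal/mol of 1.3 kcal/mol): the direction carries to a further step, the size much less so. This step's barrier by the rule is 4.0 kcal/mol plus 1.3 kcal/mol, which is 5.3 kcal/mol; the calculation in the conductor-like model of toluene gives 6.0 kcal/mol, a distance of 0.7 kcal/mol, inside the margin; the barrier in the gas phase, left as it is, lies 2.0 kcal/mol from the value computed in the conductor-like model of toluene.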